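Student: In this step, which atoms change partners, and what does the calculation give for the two sides?

Tutor: Take the drawing as it stands: `CC(=O)c1ccc[c:6]([O:2]/[C:3](C)=[N:5]/C)c1>>CC(=O)c1ccc[c:6]([N:5](C)[C:3](C)=[O:2])c1`.

As drawn, from left to right, this step is a Chapman rearrangement.

On the left stands a benzene ring with two substituents meta to each other: an acetyl group and, at the ring carbon C6, an oxygen, O2. That oxygen is the link to an open chain of three atoms, O2, C3 and N5, with C3 doubly bonded to N5, a methyl group on C3 and a second methyl group on N5. The reacting ring carbon thus holds oxygen, and the nitrogen at the far end of the chain is not yet attached to the ring. On the right stands an amide, an isomer of the molecule on the left: O2 is now a carbonyl oxygen on C3, and the amide nitrogen, N5, stands on the ring at C6. C6-N5 is the new bond on the product side, and C6-O2 is gone. Inside the chain, C3-N5 drops to a single bond and O2-C3 rises to a double bond. Neither side carries a formal charge.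

A reaction energy here is the product side's energy less the reactant side's, taken between the reactant and the product, each at its lowest located minimum; everything here is at B3LYP-D3(BJ)/def2-SVP in the gas phase, the geometries and harmonic frequencies too; throughout this class one molecule becomes another. The electronic reaction energy of this step, -20.2 kcal/mol, becomes -19.5 kcal/mol with zero-point energy: the correction amounts to +0.7 kcal/mol. Zero-point energy is what vibrations hold even at absolute zero; as many molecules leave as entered, and what changes is how stiff the vibrations are. Class aside, over 14,077 computed steps in which one molecule becomes another, none larger than 26 non-hydrogen atoms, the corrections centre on a median of 0.0 kcal/mol, with four in five between -0.9 kcal/mol and +1.8 kcal/mol; a step of an unknown class can go by its electronic reaction energy alone, give or take 1.8 kcal/mol. Counting this class alone, 151 steps give a median correction of +0.6 kcal/mol, four in five between +0.3 kcal/mol and +0.8 kcal/mol; this step's own correction lies inside that range. The reaction energy with zero-point energy of a further step of this class is estimated by its electronic reaction energy plus 0.6 kcal/mol, the margin being 0.3 kcal/mol, that range's farthest reach from its median; it is the correction's spread that the margin measures: how accurate the reaction energy is at this level is another matter. Here the rule by the count of molecules leaves -20.2 kcal/mol as it stands, and the calculation gives -19.5 kcal/mol: a gap of 0.7 kcal/mol, inside that rule's margin of 1.8 kcal/mol. With the class known, -20.2 kcal/mol plus 0.6 kcal/mol comes to -19.6 kcal/mol, which leaves 0.1 kcal/mol to the computed -19.5 kcal/mol, inside the class's margin of 0.3 kcal/mol; on this step the class's rule is the closer of the two.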